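`C=C[C:1]([CH:3]=[CH2:5])=[O:6].C1C[CH:2]=[CH:8]1>>C=C[C:1]1=[CH:3][CH2:5][C@H:8]2CC[C@H:2]2[O:6]1`

`C1CC1[C:1]([CH:3]=[CH2:5])=[O:6].C1C[CH:2]=[CH:8]1>>C1CC1[C:1]1=[CH:3][CH2:5][C@H:8]2CC[C@H:2]2[O:6]1`

Read from left to right, both reactions drawn here are of one class: each is a hetero-Diels-Alder reaction of a heterodiene with an alkene.

Same in both: the alkene is cyclobutene, with C2 and C8 as its double-bonded pair, and the heterodiene is the chain O6, C1, C3, C5, with the carbonyl oxygen O6 at one end and the terminal methylene carbon C5 at the other. Two bonds form: C5-C8 and O6-C2. No bond breaks outright. C1-O6 drops to a single bond, C5-C3 drops to a single bond, C8-C2 drops to a single bond, and C3-C1 rises to a double bond.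

The one thing that changes is the group on C1. In the vinyl member, divinyl ketone, it is a second vinyl group; in the cyclopropyl member, cyclopropyl vinyl ketone, it is a cyclopropyl ring. C1 forms neither new bond, but it is an inner atom of the heterodiene and is bonded directly to O6, an atom that gets a new bond. The group therefore sits next to a reacting end, and its own carbons carry no labels.

Each product has a six-membered ring of O6, C1, C3, C5, C8 and C2, fused at C8 and C2 to the four-membered ring that remains of cyclobutene. The varied group is still on C1.

No structure is optimised anew for the other kind of energy: geometries and harmonic frequencies are those of B3LYP-D3(BJ)/def2-SVP; the level and the medium stay the same throughout: B3LYP-D3(BJ)/def2-SVP, in the gas phase; no lower barrier is named where the two lie within 1.0 kcal/mol; the zero of both barriers is the separated molecules; 298.15 K and 1 atm, ideal gas, are the conditions of the free energies; from two separated molecules a barrier in free energy also counts the free motion that is lost when the two move as one at the saddle point, which the electronic energy leaves out. Each member's transition state is the exo one; the endo paths are not compared here.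

The vinyl member's barrier stands at 12.9 kcal/mol and the cyclopropyl member's at 14.9 kcal/mol in electronic energy: the vinyl member has the lower barrier, by 2.0 kcal/mol.

The barriers in free energy are 26.9 kcal/mol for the vinyl member and 29.3 kcal/mol for the cyclopropyl member, a gap of 2.4 kcal/mol with the vinyl member as the lower.

Between electronic energy and free energy the two barriers move by +14.0 kcal/mol (the vinyl member) and +14.4 kcal/mol (the cyclopropyl member); the cyclopropyl member's barrier less the vinyl member's makes a gap of +2.0 kcal/mol before the change and of +2.4 kcal/mol after, a move of 0.4 kcal/mol.

With 110 pairs of 138 reactions of this class counted, a single barrier moves by a median of 14.5 kcal/mol, the gap of a pair by a median of 0.2 kcal/mol, signs left aside; eight of ten gaps stay within 0.4 kcal/mol; of the 65 pairs whose gap is called in electronic energy, the order in free energy is the same in 64, the reverse in none and too close to call in 1; this pair is among those counted.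

As for a further pair of this class, the gap in free energy is usually found within 0.4 kcal/mol of the gap in electronic energy; a barrier by itself moves by 14.5 kcal/mol in the median, at least twice as far as a gap (0.2 kcal/mol); these numbers are on the change of the kind of energy alone, not on how true the harmonic treatment is.

This pair's own move of the gap, 0.4 kcal/mol, lies within the 0.4 kcal/mol that covers eight cases of ten; the pair's order holds: the vinyl member has the lower barrier in electronic energy and in free energy.

How often such an estimate holds was counted on some computed cases of the class; for further cases it may hold less often.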